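`CC(=O)[C:4]#[N+:6][O-:7].CC(C)(Br)[CH:9]=[O:8]`

An acetyl group sits directly on C4, the carbon end of the nitrile oxide, and a tertiary carbon bearing bromine and two methyl groups sits directly on C9, the aldehyde carbon of the partner: `CC(=O)[C:4]#[N+:6][O-:7].CC(C)(Br)[CH:9]=[O:8]>>CC(=O)[C:4]1=[N:6][O:7][C@H:9](C(C)(C)Br)[O:8]1`. The step drawn here, read from left to right, is a 1,3-dipolar cycloaddition of a nitrile oxide to a carbonyl group. In the nitrile oxide, C4 is triple-bonded to N6, which carries a formal positive charge, and O7, singly bonded to N6, carries a formal negative charge. The other molecule is an aldehyde in which C9 bears one hydrogen and the tertiary carbon and is double-bonded to O8. This aldehyde group is the carbonyl group that reacts. The ketone carbonyl of the acetyl group and the carbon-bromine bond are drawn unchanged on both sides of the reaction. Two bonds form in this step: the new bond C4-O8 joins the carbon end of the nitrile oxide to the aldehyde oxygen, and the new bond O7-C9 joins the oxygen end of the nitrile oxide to the aldehyde carbon. C4-N6 drops to a double bond, and O8-C9 drops to a single bond. N6-O7 is drawn as a single bond on both sides. At the saddle point the reacting atoms form a ring of five atoms. The product contains a new five-membered ring with C4, N6, O7, C9 and O8 as its members. In it, C4 bears the acetyl group, O8 and a double bond to N6, and N6 and O7 carry no formal charge. C9 bears hydrogen, the tertiary carbon, O7 and O8, and is drawn as a stereocentre of defined configuration. Electronic energies in the gas phase, barriers from the separated molecules; both levels on geometries from B3LYP-D3(BJ)/def2-SVP. Between M06-2X/def2-TZVP and ωB97M-V/def2-TZVP this step's barrier moves by -3.3 kcal/mol: from 13.2 kcal/mol to 9.9 kcal/mol. The class's own record, 47 steps computed alike: a median move of -3.3 kcal/mol, eight of ten from -3.7 kcal/mol to -2.6 kcal/mol: this step lies inside that span. For a next step of this class computed alike: add the class's median to the barrier at M06-2X/def2-TZVP and allow for 0.7 kcal/mol: in eight of ten or more of these steps the sum lay that near the barrier at ωB97M-V/def2-TZVP. For this step the sum is 9.9 kcal/mol and the barrier at ωB97M-V/def2-TZVP 9.9 kcal/mol: 0.0 kcal/mol apart, within the allowance; without the median added the miss is 3.3 kcal/mol; this step is one of the 47 steps counted.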